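A: The forecaster thought of the two-atom bridge the moment it saw the structures.

B: Which structures?

A: This step, as drawn: `COC(=O)[C:6]1=[CH:9][C@@H:4]2[C@H](C(F)(F)F)[C@H](C)[C@H:1]1[O:8][C:7]2=O>>COC(=O)[C:6]1=[CH:1][C@@H](C)[C@@H](C(F)(F)F)[CH:4]=[CH:9]1.O=[C:7]=[O:8]`.

B: Name it.

A: As drawn, from left to right, this step is a retro-Diels-Alder loss of carbon dioxide from the bicyclic adduct of a 2-pyrone and an alkene.

B: Read the drawing for me.

A: The reactant is a bicycle. A six-membered carbocycle carries a bridge of C7 and O8, with C7 bound to C4 and O8 bound to C1. C6 bears the ester group, the carbon next to C4 bears the trifluoromethyl group, and the carbon next to C1 bears the methyl group. C4-C7 and C1-O8 break, the bridge leaves as carbon dioxide, and a ring with two double bonds remains.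

B: What did the forecaster make of the two breaking bonds?

A: The forecaster reasoned that the ester group on C6 would stabilise electron deficiency at C1 as the carbon-oxygen bond lengthened, but it was mistaken, since the ester withdraws electrons and would destabilise such a deficiency. It reasoned that O8 could carry negative character on its way toward C7.

B: And the other groups?

A: The forecaster argued that the trifluoromethyl group would disfavour positive character at C4 and keep C4-C7 shorter. The methyl group was thought to support the stretch of C1-O8.

B: So which bond should be the longer one at the transition state?

A: The forecaster expected C1-O8 to be somewhat longer than C4-C7.

B: And the position of the transition state on the path?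

A: The forecaster pictured both bonds stretched and neither yet broken, and it expected a transition state near the middle of the path.

B: And the height?

A: The forecaster judged this loss of carbon dioxide to be demanding on heating but feasible. It expected the conjugation gained in the product to hold the barrier down.

B: Now the calculation. Take the carbon-carbon bond.

A: The optimised structures have C4-C7 measuring 1.53 Å at the reactant end of the path and C4-C7 measuring 1.83 Å at the transition state. The forecast of 2.12 Å for C4-C7 was 0.29 Å too long.

B: The carbon-oxygen bond?

A: Here the calculation has C1-O8 measuring 1.45 Å at the reactant end of the path and C1-O8 measuring 2.17 Å at the transition state. The forecast of 2.22 Å for C1-O8 was 0.05 Å too long, which counts as a hit.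

B: What does the motion across the saddle point look like?

A: The structure has a single imaginary frequency of 513i cm-1. C4-C7 makes up 67% of the stretching of the two breaking bonds in the imaginary mode, and C1-O8 makes up 33% of the stretching of the two breaking bonds in the imaginary mode.

B: How far have the bonds come?

A: Charges are IAO charges and bond orders are Wiberg bond orders in the IAO basis, at B3LYP-D3(BJ)/def2-SVP. The transition state has a C4-C7 bond order of 0.54 at the transition state and a C1-O8 bond order of 0.27. C4-C7 has made 41% of its change in bond order, and C1-O8 has made 71% of its change in bond order. On average the two breaking bonds stand at 56% of their change in bond order. The blind forecast that the transition state would be central holds: the transition state is central.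

B: And the two bonds set against each other?

A: At the transition state, C1-O8 is further along than C4-C7, because the bond order of C1-O8 at the transition state, 0.27, is smaller than that of C4-C7, 0.54. Along the path the bonds change in one stage.

B: What about the bonds around the ring and inside the bridge?

A: Around the ring the transition state has a C4-C9 bond order of 1.31 at the transition state, a C6-C1 bond order of 1.39 and a C9-C6 bond order of 1.37. Inside the bridge it has an O8-C7 bond order of 1.53.

B: And the energy?

A: Barriers are counted from the minimum at the reactant end of the path; unless something else is named they are given in free energy (low modes after Grimme, 1 M), in the gas phase, at PBE0-D3(BJ)/def2-TZVP//B3LYP-D3(BJ)/def2-SVP. The step as a whole comes with a -9.4 kcal/mol reaction energy in free energy (low modes after Grimme, 1 M) between the minima at the two ends of the path at PBE0-D3(BJ)/def2-TZVP//B3LYP-D3(BJ)/def2-SVP in the gas phase.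

B: And the climb to the transition state?

A: The climb comes out as a barrier of 33.4 kcal/mol in free energy (low modes after Grimme, 1 M) above the minimum at the reactant end of the path at PBE0-D3(BJ)/def2-TZVP//B3LYP-D3(BJ)/def2-SVP in the gas phase. The blind forecast of 31.0 kcal/mol for the barrier in free energy (low modes after Grimme, 1 M) above the minimum at the reactant end of the path at PBE0-D3(BJ)/def2-TZVP//B3LYP-D3(BJ)/def2-SVP in the gas phase was 2.4 kcal/mol too low.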